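Which bonds have to be broken and which made, atom by atom, in `C/C(C1CCC1)=[C:8]1\[CH2:4][C:9](=O)[O:5]1>>CC(C1CCC1)=[C:8]=[CH2:4].O=[C:9]=[O:5]`?

The step drawn here, read from left to right, is a loss of carbon dioxide from a 4-alkylidene beta-lactone to an allene.

Which bonds are gone on the product side? Two bonds break: C4-C9 and O5-C8. C4-C9 joins the methylene carbon C4 to the carbonyl carbon C9. O5-C8 joins the ring oxygen O5 to the alkylidene carbon C8.

Which bonds are new on the product side? No pair of atoms acquires a connection that it lacks in the reactant. Two bonds that already exist change instead. C4-C8, a single bond in the lactone, rises to a double bond in the allene. C9-O5, also a single bond in the lactone, rises to a double bond in carbon dioxide.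

What stands on each side? The left side holds one molecule, a lactone with a four-membered ring and an exocyclic carbon-carbon double bond. The right side holds two molecules, the allene `C=C=C(C)C1CCC1` and carbon dioxide `O=C=O`.

What sits at the reacting atoms? The alkylidene carbon on C8 bears a methyl group and a cyclobutyl group. C8 ends as the central carbon of the allene and C4 as its terminal carbon. C9 ends as the carbon of carbon dioxide, with O5 as one oxygen and the former carbonyl oxygen as the other.

Energies, geometries and harmonic frequencies alike come from B3LYP-D3(BJ)/def2-SVP, gas phase; the class is one in which one molecule becomes two; the two reaction energies told here are taken between the separate, relaxed molecules of the two sides, as the product side's energy less the reactant side's; each species counts as an ideal gas at 1 atm, 298.15 K. This step's reaction energy: 0.8 kcal/mol in electronic energy, -12.6 kcal/mol in free energy; the correction is -13.4 kcal/mol. -11.2 kcal/mol is the entropy term by itself: splitting one molecule into two trades vibration for translation and rotation; zero-point energy and thermal enthalpy make up the other -2.2 kcal/mol of the correction. Over all 8,144 computed steps in which one molecule becomes two, whatever their class, none larger than 24 non-hydrogen atoms, around a median of -15.1 kcal/mol, four in five of the corrections lie from -17.1 kcal/mol to -13.3 kcal/mol; for a step whose class is not counted, that gives: electronic reaction energy less 15.1 kcal/mol, margin 2.0 kcal/mol. The margin is too narrow for some kinds of splitting, though, which take off about 18 kcal/mol. -14.1 kcal/mol is the median correction of 60 counted steps of this one class; four in five of them lie from -14.3 kcal/mol to -13.6 kcal/mol; this step's own correction lies over that range. The reaction energy in free energy of a further step of this class is estimated by its electronic reaction energy less 14.1 kcal/mol, the margin being 0.5 kcal/mol, as far as that range reaches from the median; it is the correction's spread that the margin measures: how accurate the reaction energy is at this level is another matter. Here the rule by the count of molecules yields -14.3 kcal/mol and the calculation -12.6 kcal/mol: a gap of 1.7 kcal/mol, inside that rule's margin of 2.0 kcal/mol. The class's rule yields 0.8 kcal/mol less 14.1 kcal/mol, that is -13.3 kcal/mol, and leaves 0.7 kcal/mol to the computed -12.6 kcal/mol: outside the class's margin of 0.5 kcal/mol; the nearer estimate is the class's.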